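Which bonds change at the labelled atoms of the step `N#C[C:9]1=[CH:6]C[CH:4]=[CH:1]1.N#C[C:3]#[CH:7]>>N#C[C:9]1=[CH:1][C@H:4]2C[C@@H:6]1[C:3](C#N)=[CH:7]2`, and how high is its barrier? A cyano group sits on C9, an inner carbon of the diene next to the diene end C6, and a second cyano group sits on C3, one end of the alkyne. As drawn, from left to right, this step is a Diels-Alder reaction with an alkyne as the dienophile.

The diene `N#C[C:9]1=[CH:6]C[CH:4]=[CH:1]1` is a cyclopentadiene: a five-membered ring of C9, C6, a methylene carbon, C4 and C1, with C6-C9 and C1-C4 drawn double and C9-C1 drawn single. The methylene carbon carries no label and links C6 to C4. C6, C4 and C1 each bear one hydrogen. The dienophile `N#C[C:3]#[CH:7]` is cyanoacetylene: C3 and C7 share a triple bond, and C7 bears one hydrogen. The diene ends are C6 and C4. The diene end C4 has C1 and the methylene carbon as neighbours, and neither C4 nor C7 bears a cyano group.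

As labelled, C6 pairs with C3 and C4 pairs with C7, so two bonds form: C6-C3 and C4-C7. C6-C9 drops to a single bond, and C1-C4 drops to a single bond. C9-C1 rises to a double bond. C3-C7 drops to a double bond.

New in `N#C[C:9]1=[CH:1][C@H:4]2C[C@@H:6]1[C:3](C#N)=[CH:7]2` is a six-membered ring of C6, C9, C1, C4, C7 and C3, bridged across C4 and C6 by the methylene carbon. C6 and C4 now stand as bridgeheads, each bearing one hydrogen, and the cyano groups remain on C9 and C3.

Counted from the separated molecules: electronic energies, gas phase, geometries from B3LYP-D3(BJ)/def2-SVP throughout. The barrier of this step: 12.7 kcal/mol at B3LYP-D3(BJ)/def2-SVP; 17.8 kcal/mol at ωB97M-V/def2-TZVP; the move, +5.1 kcal/mol. For that change the class's median is +5.5 kcal/mol over 78 steps computed alike; eight of ten lie between +3.9 kcal/mol and +7.8 kcal/mol; this step lies inside that span. In eight of ten or more of these steps the class's median, added to the barrier at B3LYP-D3(BJ)/def2-SVP, gave the barrier at ωB97M-V/def2-TZVP to within 2.3 kcal/mol: on a next step of the class computed alike allow for that much. For this step too the sum came within the allowance: 18.2 kcal/mol, 0.4 kcal/mol from its barrier at ωB97M-V/def2-TZVP; taken as it is, the barrier at B3LYP-D3(BJ)/def2-SVP misses that at ωB97M-V/def2-TZVP by 5.1 kcal/mol; this step is one of the 78 steps counted.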